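The two partners are small. In `N=[C:4]=[CH2:2]` the central carbon C4 carries a double bond to an imine nitrogen on one side and a double bond to the methylene carbon C2 on the other. In `O=[CH2:8]` the carbonyl carbon C8 bears the oxygen and two hydrogens, one of which is H8. The product `[H]/N=[CH:4]/[CH2:2][CH:8]=O` keeps the carbon-nitrogen double bond and the carbonyl group.

Which bonds must change to get there? C2-C8 forms and joins the two molecules. C8-H8 breaks, and C4-H8 forms, so the hydrogen passes from the carbonyl carbon to the central carbon. C2-C4 drops to a single bond. The reacting atoms C2, C4, H8 and C8 form a ring of four atoms at the transition state.

What would one expect from the structures alone? The forecaster reasoned that C2 should attack the carbonyl carbon and that this bond would set the motion going. It thought that the hydrogen would move only once the carbon-carbon bond had developed. The forecaster argued that the hydrogen should loosen from C8 before any real bond to C4 could exist. With one bond made and the hydrogen partway across, the saddle point was expected to be central. The forecaster concluded that the sequence of bonding and migration would give a path in two stages over a single saddle point. On the height, the forecaster judged that the formyl hydrogen would be firmly bound and the geometry awkward, but that the smallness of the aldehyde should keep the cost within limits.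

Now the path itself, and the conventions come at the outset: the level is B3LYP-D3(BJ)/def2-SVP in the gas phase and the energies are given in electronic energy, unless something else is named; a barrier is counted from the complex of the two partners. For the bonds, the bond orders are of Wiberg's kind, in the IAO basis and the charges are IAO charges.

Where do the atoms stand near the reactant end? The distance between the two carbons and the position of H8 are the things to look at: 3% into the stretch of the path in which the bonds change, the electronic energy at B3LYP-D3(BJ)/def2-SVP in the gas phase stands at 15.7 kcal/mol above the complex of the two partners; C4-H8 is 2.45 Å long (bond order 0.00), C2-C8 is 2.25 Å long (0.15), C8-H8 is 1.12 Å long (0.90).

The next place to look is the top of the profile, with the same three bonds in view. There the hydrogen sits between its two carbons: 61% into that stretch the energy stands at 48.7 kcal/mol; C4-H8 is 1.79 Å long (bond order 0.17), C2-C8 is 1.69 Å long (0.72), C8-H8 is 1.26 Å long (0.65).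

How high is the top? The geometry's own level yields a barrier of 48.7 kcal/mol in electronic energy above the complex of the two partners at B3LYP-D3(BJ)/def2-SVP in the gas phase. A single-point energy on the same geometry gives a barrier of 51.1 kcal/mol in electronic energy above the complex of the two partners at ωB97M-V/def2-TZVP//B3LYP-D3(BJ)/def2-SVP in the gas phase. As to the height, the blind forecast of 33.0 kcal/mol for the barrier in electronic energy above the complex of the two partners at B3LYP-D3(BJ)/def2-SVP in the gas phase came out 15.7 kcal/mol too low.

Where on the path does the saddle point lie? The blind forecast that the transition state would be central holds: judged by how far the bond changes have come, the transition state is central.

In what sequence do the bonds change? For the carbon-carbon bond against the arriving hydrogen, along the path C4-H8 lags behind C2-C8. The bond that gives up the hydrogen has its own entry: along the path C8-H8 lags behind C2-C8. Concerning the two bonds to H8, the blind forecast that C8-H8 would change before C4-H8 along the path does not hold: along the path C8-H8 and C4-H8 change together.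

Does the profile divide into parts? On the shape of the path: the forecast that the path would run in two stages does not hold: the path runs in one stage.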